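Study note on this step, reading the drawing for what sits on and next to the reacting atoms: `COC(=O)[C@:5]12C(C)(C)C[C@H:7]([CH:8]=[CH:9]1)[O:4][C:3]2=O>>COC(=O)[C:5]1=[CH:9][CH:8]=[CH:7]CC1(C)C.O=[C:3]=[O:4]`. As drawn, from left to right, this step is a retro-Diels-Alder loss of carbon dioxide from the bicyclic adduct of a 2-pyrone and an alkene.

In the reactant, C5 and C7 are the two bridgeheads, and three two-atom bridges join them. One bridge is the alkene, C9 and C8, each carbon with one hydrogen, C9 on C5 and C8 on C7. The second is the ring ester unit: C3 is a carbonyl carbon bonded to C5, and its ring oxygen O4 is bonded to C7. The third is a carbon with two methyl groups, attached to C5, and a methylene, attached to C7. Each pair of bridges closes a six-membered ring with the two bridgeheads. C5 is quaternary: beyond C3, C9 and the dimethyl carbon it bears a methyl ester group. C7 bears one hydrogen next to O4, C8 and the methylene.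

Two bonds break, C5-C3 and C7-O4, and both tie the C3 and O4 bridge to the bridgeheads. O4-C3 rises to a double bond, which gives carbon dioxide, `O=C=O`. In the ring, C5-C9 rises to a double bond, C8-C7 rises to a double bond, and C9-C8 drops to a single bond. New in the carbocycle `COC(=O)[C:5]1=[CH:9][CH:8]=[CH:7]CC1(C)C` is this pair of ring double bonds: C5 now bears the ester group as an alkene carbon, and C7 is an alkene carbon with one hydrogen.

The two barriers are taken from the reactant at its lowest located minimum; one level serves throughout, B3LYP-D3(BJ)/def2-SVP, for geometries and harmonic frequencies too; free energies are for an ideal gas at 1 atm, 298.15 K; in this class one molecule passes through the saddle point. Three terms lead from the electronic barrier to the free energy of activation: zero-point energy, thermal enthalpy, and minus the temperature times the entropy, each as a change. The electronic barrier of this step, 28.7 kcal/mol, becomes 26.0 kcal/mol in free energy: the correction amounts to -2.7 kcal/mol. -0.6 kcal/mol is the entropy term by itself: translation and nearly all rotation of the single molecule carry through to the saddle point unchanged. Four in five of 244 counted steps of the class show a correction from -3.5 kcal/mol to -2.6 kcal/mol, median -3.0 kcal/mol; this step's correction lies inside that range. Taking 3.0 kcal/mol off the electronic barrier of each of these steps gave the one in free energy to within 0.5 kcal/mol in at least four cases in five: the margin to keep. What the median correction gives here, 25.7 kcal/mol, misses the computed 26.0 kcal/mol by 0.3 kcal/mol: inside the margin.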